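`C[C:9]1=[C:6](c2cccc([N+](=O)[O-])c2)[CH2:8][C:3](=O)[O:4][CH2:1]1`

Nothing new has to be joined in this step: the bonds that must go are C8-C3 and C1-O4, and both lie in one ring. The reaction as drawn is `C[C:9]1=[C:6](c2cccc([N+](=O)[O-])c2)[CH2:8][C:3](=O)[O:4][CH2:1]1>>C[C:9]([C:6](c1cccc([N+](=O)[O-])c1)=[CH2:8])=[CH2:1].O=[C:3]=[O:4]`. As drawn, from left to right, this step is a retro-hetero-Diels-Alder loss of carbon dioxide from a 3,6-dihydro-2-pyranone to a diene.

The reactant `C[C:9]1=[C:6](c2cccc([N+](=O)[O-])c2)[CH2:8][C:3](=O)[O:4][CH2:1]1` holds a six-membered ring with one oxygen atom among its members. Going round it, C9 is double-bonded to C6, C6 is joined to the methylene carbon C8, C8 to the carbonyl carbon C3, C3 to the ring oxygen O4, O4 to the methylene carbon C1, and C1 back to C9. C6 bears the nitrophenyl group and C9 bears a methyl group. Cutting C8-C3 and C1-O4 leaves two fragments: C3 with its two oxygen atoms, which is carbon dioxide `O=[C:3]=[O:4]`, and the four-carbon chain C8, C6, C9, C1, which is the diene `[CH2:1]=[C:9](C)[C:6](=[CH2:8])c1cccc([N+](=O)[O-])c1`. In the carbon dioxide, O4-C3 rises to a double bond. In the chain, C8-C6 rises to a double bond, C9-C1 rises to a double bond, and C6-C9 drops to a single bond.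

Those are the end points as drawn; how the atoms get from one to the other is open. What follows is electronic energy at B3LYP-D3(BJ)/def2-SVP in the gas phase wherever nothing else is named, with each barrier counted from the minimum at the reactant end of the path. The bond orders are of Wiberg's kind, in the IAO basis.

Look at the two ring bonds C8-C3 and C1-O4: at 23% of the stretch of the path in which the bonds change the electronic energy at B3LYP-D3(BJ)/def2-SVP in the gas phase is 27.9 kcal/mol above the minimum at the reactant end of the path, with C8-C3 at 1.55 Å (bond order 0.90), C1-O4 at 1.89 Å (0.66).

Where does the transition state lie on this stretch? The transition state lies at 52% of the stretch of the path in which the bonds change, and judged by how far the bond changes have come, the transition state is central. How high is that saddle point? The calculation places it at a barrier of 38.2 kcal/mol in electronic energy above the minimum at the reactant end of the path at B3LYP-D3(BJ)/def2-SVP in the gas phase. Beside it stands a barrier of 44.5 kcal/mol in electronic energy above the minimum at the reactant end of the path at ωB97M-V/def2-TZVP//B3LYP-D3(BJ)/def2-SVP in the gas phase.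

Do C1-O4 and C8-C3 change together, or one after the other? Along the path C8-C3 lags behind C1-O4, and along the path the bonds change in one stage. Bond by bond, C1-O4 reaches half of its change at 38% of the stretch of the path in which the bonds change, while C8-C3 reaches half of its change at 64% of that stretch. C1-O4 is further along than C8-C3 at the transition state.

Turn then to C8-C3 and C1-O4 once more: at 96% of the stretch of the path in which the bonds change the electronic energy at B3LYP-D3(BJ)/def2-SVP in the gas phase is 19.0 kcal/mol above the minimum at the reactant end of the path, with C8-C3 at 2.31 Å (bond order 0.10), C1-O4 at 2.54 Å (0.02). At 96% of that stretch the path is not yet at its end: the energy there lies 19.5 kcal/mol above the minimum at the product end of the path. The step has a -0.5 kcal/mol reaction energy in electronic energy between the minima at the two ends of the path at B3LYP-D3(BJ)/def2-SVP in the gas phase.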